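The trimethylsiloxy member: `C[Si](C)(C)O[C:2](C)(C)[C:5](=O)[N:9]=[N+:1]=[N-:6]>>C[Si](C)(C)O[C:2](C)(C)[N:9]=[C:5]=O.[N:1]#[N:6]`. The trifluoroacetyl member: `C[C:2](C)(C(=O)C(F)(F)F)[C:5](=O)[N:9]=[N+:1]=[N-:6]>>C[C:2](C)(C(=O)C(F)(F)F)[N:9]=[C:5]=O.[N:1]#[N:6]`. Taken from left to right as drawn, the one reaction is a Curtius rearrangement and so is the other.

Same in both members: the left-hand side is a single molecule, an acyl azide, with the azide chain N9, N1, N6 attached through N9 to the carbonyl carbon C5. C5 is bonded to C2, and C2 carries two methyl groups. The right-hand side is two molecules each time: an isocyanate, and dinitrogen made of N1 and N6. Bond changes, once for both members: C2-N9 is a new bond on the right-hand side, absent on the left. C2-C5 is gone on the right-hand side, and N9-N1 breaks, which is what separates the dinitrogen from the rest. C5-N9 rises to a double bond. N1-N6, drawn double on the left, is a triple bond on the right. The one group that is changed is the third substituent on C2: a trimethylsiloxy group, attached through its oxygen, in the trimethylsiloxy member; a trifluoroacetyl group, attached through its carbonyl carbon, in the trifluoroacetyl member. On both sides of both reactions it stands directly on C2, an atom whose bonds change, and none of its own bonds are among the ones that change.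

Either member's reaction energy is a difference between the separate, relaxed molecules of the two sides: right-hand side less left-hand side; neither the kind of energy nor the medium changes: each number is an electronic reaction energy in the gas phase; reactants and products keep the structures optimised at B3LYP-D3(BJ)/def2-SVP, at whichever level their energy is computed; a difference of 1.0 kcal/mol or less is too close to call; above that, the lower reaction energy is the more negative or less positive one.

The reaction energies at M06-2X/def2-TZVP are -57.9 kcal/mol (the trimethylsiloxy member) and -53.2 kcal/mol (the trifluoroacetyl member): the trimethylsiloxy member is lower in reaction energy by 4.7 kcal/mol.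

The trimethylsiloxy member's reaction energy at ωB97M-V/def2-TZVP amounts to -58.6 kcal/mol, the trifluoroacetyl member's to -53.8 kcal/mol; the two differ by 4.8 kcal/mol, with the trimethylsiloxy member the lower.

The difference, the trifluoroacetyl member's reaction energy less the trimethylsiloxy member's, is itself a reaction energy: that of a formal exchange, the trifluoroacetyl member's reaction run forwards and the trimethylsiloxy member's run backwards.

On going from M06-2X/def2-TZVP to ωB97M-V/def2-TZVP the reaction energy of the trimethylsiloxy member shifts by -0.7 kcal/mol, the one of the trifluoroacetyl member by -0.6 kcal/mol; that takes the difference from +4.7 kcal/mol to +4.8 kcal/mol: a change of 0.1 kcal/mol.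

Within the class (297 counted pairs from 203 reactions), the median shift of a reaction energy is 0.2 kcal/mol in size, the median change of a difference 0.1 kcal/mol; eight in ten differences change by 0.3 kcal/mol or less; for the 143 pairs that can be ranked at M06-2X/def2-TZVP, the ranking at ωB97M-V/def2-TZVP is the same in 138, reversed in none and too close to call in 5; that count includes this pair.

For a pair of the class that was not counted, no correction is applied: the difference at M06-2X/def2-TZVP is taken over at ωB97M-V/def2-TZVP, and eight times out of ten that misses by 0.3 kcal/mol or less; of the 143 ranked pairs the ranking survives in 138; single reaction energies are shifted at least twice as much, 0.2 kcal/mol against 0.1 kcal/mol in the median; the accuracy of either level is not what these counts test.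

This pair's own difference changes by 0.1 kcal/mol between the two settings, within the rule's 0.3 kcal/mol; and the trimethylsiloxy member keeps the lower reaction energy from M06-2X/def2-TZVP to ωB97M-V/def2-TZVP.

How often such an estimate holds was counted on some computed cases of the class; for further cases it may hold less often.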